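In `[H]/N=[C:3]1/NC[N:1]1/[CH:4]=[N:5]/C>>[H]/N=[C:3]1/NC[N:1]=[CH:4][N:5]1C`, with N5-C3 to make and C3-N1 to break, how high is the barrier of this step?

The steps classed with this one are steps that start from one molecule, taken from a public data set and computed anew; they share one pattern of bonds with it: a carbon-nitrogen bond forms, a carbon-nitrogen bond breaks, a carbon-nitrogen single bond becomes a double bond and a carbon-nitrogen double bond becomes a single bond. The class takes in which changing bonds share an atom and leaves out all else in a structure; in size the members go up to 9 non-hydrogen atoms.

Start from the reactant, a single neutral molecule built on a four-membered ring. Going round that ring, we meet C3, a nitrogen carrying hydrogen, a methylene carbon and N1, which closes back onto C3. Outside the ring, C3 has a double bond to a nitrogen carrying one hydrogen. N1 holds the side chain: it is bonded to C4, a carbon with one hydrogen, and C4 is double-bonded to N5, which bears a methyl group. As drawn, N5 stands three bonds from C3, through C4 and N1.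

In this step N5-C3 forms, which ties the end of the side chain to the ring carbon, and C3-N1 breaks, which opens the four-membered ring. In the same step, C4-N1 rises to a double bond and N5-C4 drops to a single bond. At the saddle point, N1, C4, N5 and C3 form a ring of four atoms.

What is new in the product is a six-membered ring. In it, N5 bears the methyl group and is singly bonded to both C3 and C4, while N1 is double-bonded to C4.

B3LYP-D3(BJ)/def2-SVP for energies, geometries and harmonic frequencies alike, an ideal gas at 298.15 K and 1 atm; in this class one molecule passes through the saddle point, and barriers count from the minimum at the reactant end of the path. A free energy of activation holds more than the electronic barrier: the changes in zero-point energy and thermal enthalpy, and the entropy change times minus the temperature. The electronic barrier of this step, 53.0 kcal/mol, becomes 51.4 kcal/mol in free energy: the correction amounts to -1.6 kcal/mol. 76 steps counted for the class: a median correction of -1.8 kcal/mol, four in five between -3.2 kcal/mol and -0.7 kcal/mol; this step's correction lies inside that range. For a further step of the class: its electronic barrier less 1.8 kcal/mol, margin 1.4 kcal/mol: enough in at least four of five counted steps. The rule's answer for this step is 51.2 kcal/mol, the calculated barrier 51.4 kcal/mol; they part by 0.2 kcal/mol: inside the margin.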